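Bonds to make and break in `C[CH2:7][S:3][S@:1](c1ccccc1F)=[O:8]>>C[CH:7]=[S:3].Fc1ccccc1[S:1][OH:8]`: H7-O8 has to form, H7-C7 and S3-S1 have to break. As drawn, from left to right, this step is a syn elimination of a thiosulfinate over five centres, giving a thiocarbonyl compound and a sulfenic acid. Start from the one reactant, `C[CH2:7][S:3][S@@:1](=[O:8])c1ccccc1F`, and keep the labels straight. The two sulfur atoms are joined by S3-S1. S3 has two single bonds, one to S1 and one to C7. C7 is the methylene carbon of an ethyl group: it bears H7, a second hydrogen and the methyl group. S1 is a stereocentre as drawn. It bears S3, O8 on a drawn double bond, and a benzene ring with fluorine on the carbon next to the one attached to S1. Note for later: at the saddle point the reacting atoms H7, C7, S3, S1 and O8 form a ring of five atoms. Two molecules come out. In `C[CH:7]=[S:3]`, C7-S3 rises to a double bond; C7 now bears the methyl group and one hydrogen, and S3 bears C7 alone. In `[OH:8][S:1]c1ccccc1F`, S1-O8 drops to a single bond; O8 now bears the former H7, and S1 now bears O8 and the benzene ring.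

Both barriers count from the reactant at its lowest located minimum, at B3LYP-D3(BJ)/def2-SVP, with geometries and harmonic frequencies of that level, as an ideal gas at 298.15 K and 1 atm; in this class one molecule passes through the saddle point. The Gibbs free energy of activation is the electronic barrier plus the changes in zero-point energy and thermal enthalpy, plus the entropy term, which is minus the temperature times the change in entropy. The electronic barrier of this step, 17.0 kcal/mol, becomes 13.2 kcal/mol in free energy: the correction amounts to -3.8 kcal/mol. Four in five corrections among 96 counted steps of this class fall between -4.1 kcal/mol and -2.8 kcal/mol; the median is -3.2 kcal/mol; the step told here lies inside that range. For a further step of the class: its electronic barrier less 3.2 kcal/mol, margin 0.9 kcal/mol: enough in at least four of five counted steps. On this step the rule predicts 13.8 kcal/mol, the calculation finds 13.2 kcal/mol, 0.6 kcal/mol away, inside the margin. A basis as small as def2-SVP describes oxidised sulfur poorly. On the same geometries the more reliable ωB97M-V/def2-TZVP gives this step an electronic barrier of 28.9 kcal/mol.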